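Start with the groups on and next to the reacting atoms, as they stand in the step: `COC(=O)c1ccc(-c2cccc[c:5]2[N+:4]#[C-:9])cc1>>COC(=O)c1ccc(-c2cccc[c:5]2[C:9]#[N:4])cc1`. As drawn, from left to right, this step is a rearrangement of an isocyanide to a nitrile.

The left-hand molecule is a biphenyl with one group on each ring. One ring carries a methyl ester, on the carbon opposite the link between the two rings. The other ring holds the reacting carbon, C5, a ring carbon that bears the isocyano group through N4. A triple bond ties N4 to the end carbon C9, and the drawing gives N4 a formal plus charge and C9 a formal minus charge. C9 has N4 as its one partner. Right next to C5 in its ring stands the carbon that carries the ester-bearing ring, which places the isocyano group ortho to the link between the rings. On the other side of C5 lies a ring carbon bearing hydrogen.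

The right-hand molecule is also a biphenyl with a methyl ester on one ring, and here C5 bears a cyano group. C9 is the atom on the ring, and N4 is the end atom, tied to C9 by a triple bond. Neither of these two atoms carries a formal charge as drawn.

On the product side C5-C9 forms as a new bond. C5-N4 breaks, and N4 has C9 as its one partner.

Reaction energies are differences between the reactant and the product, each at its lowest located minimum; the energies are electronic, in the gas phase; only the level of the energy changes: the geometries are those of B3LYP-D3(BJ)/def2-SVP.

For this step the calculation gives a reaction energy of -19.4 kcal/mol at B3LYP-D3(BJ)/def2-SVP and of -21.1 kcal/mol at B3LYP-D3(BJ)/def2-TZVP: a shift of -1.7 kcal/mol.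

Over 192 counted steps of this class, the median shift is -1.6 kcal/mol, with eight of ten between -1.7 kcal/mol and -1.3 kcal/mol; among those counted, this step lies at the lower end of that span.

As to a further step of the class, its reaction energy at B3LYP-D3(BJ)/def2-SVP less 1.6 kcal/mol stands for the one at B3LYP-D3(BJ)/def2-TZVP, allowing 0.3 kcal/mol, as far as that span reaches from the median; the margin is on the shift between the two levels alone, not on how accurate either level is.

On this step: -19.4 kcal/mol less 1.6 kcal/mol gives -21.0 kcal/mol; the calculation at B3LYP-D3(BJ)/def2-TZVP has -21.1 kcal/mol; 0.1 kcal/mol apart, inside the margin.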